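Before any energy, what do the drawn structures actually show? The reaction to examine is `CO[C:4](=O)[CH-:8][N+:3](C)(C)[CH2:2][C:6](OC(F)(F)F)=[CH2:5]>>CO[C:4](=O)[C@H:8]([CH2:5][C:6](OC(F)(F)F)=[CH2:2])[N:3](C)C`. C8 carries a formal negative charge and the ester group, whose carbonyl carbon is C4. Bonded to C8 stands N3, formally positive, with two methyl groups. N3 also holds C2, a methylene joined to C6. C6 bears a trifluoromethoxy group and is double-bonded to the methylene end C5.

What has to change can be read from the two sides. The new bond C5-C8 forms, and C2-N3 breaks. C6-C2 rises to a double bond, and C5-C6 drops to a single bond. As drawn, from left to right, this step is a [2,3]-sigmatropic rearrangement of an allylic sulfonium or ammonium ylide.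

Where do the structures behind any energy come from? The saddle point and the minima on both sides were optimised at B3LYP-D3(BJ)/def2-SVP in the gas phase. Every other level here is a single point on those geometries. So what has to be known is this: how high is the barrier at the geometry's own level, what does each other level give, and what is the reaction energy at each?

The level is B3LYP-D3(BJ)/def2-SVP in the gas phase and the energies are given in electronic energy, unless something else is named; a barrier is counted from the reactant at its lowest located minimum. The calculation gives a barrier in electronic energy above the reactant at its lowest located minimum at B3LYP-D3(BJ)/def2-SVP in the gas phase that comes to 9.6 kcal/mol. What remains with the dispersion term taken out? That single point carries a barrier in electronic energy above the reactant at its lowest located minimum at B3LYP/def2-SVP//B3LYP-D3(BJ)/def2-SVP in the gas phase that comes to 10.0 kcal/mol. And with another basis set? Here the step has a barrier in electronic energy above the reactant at its lowest located minimum at B3LYP-D3(BJ)/6-31G(d)//B3LYP-D3(BJ)/def2-SVP in the gas phase that comes to 9.7 kcal/mol. A change of functional at the same basis set brings a barrier in electronic energy above the reactant at its lowest located minimum at PBE0-D3(BJ)/def2-SVP//B3LYP-D3(BJ)/def2-SVP in the gas phase that comes to 11.9 kcal/mol. Its companion with the other basis set yields a barrier in electronic energy above the reactant at its lowest located minimum at PBE0-D3(BJ)/def2-TZVP//B3LYP-D3(BJ)/def2-SVP in the gas phase that comes to 12.2 kcal/mol. The remaining single point has a barrier in electronic energy above the reactant at its lowest located minimum at M06-2X/6-311+G(d,p)//B3LYP-D3(BJ)/def2-SVP in the gas phase that comes to 15.0 kcal/mol.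

Now the reaction energies, level by level in the same order. The step shows a reaction energy of -38.8 kcal/mol in electronic energy between the reactant and the product, each at its lowest located minimum at B3LYP-D3(BJ)/def2-SVP in the gas phase. Next stands a reaction energy of -40.4 kcal/mol in electronic energy between the reactant and the product, each at its lowest located minimum at B3LYP/def2-SVP//B3LYP-D3(BJ)/def2-SVP in the gas phase. Then comes a reaction energy of -39.2 kcal/mol in electronic energy between the reactant and the product, each at its lowest located minimum at B3LYP-D3(BJ)/6-31G(d)//B3LYP-D3(BJ)/def2-SVP in the gas phase. The following entry is a reaction energy of -39.5 kcal/mol in electronic energy between the reactant and the product, each at its lowest located minimum at PBE0-D3(BJ)/def2-SVP//B3LYP-D3(BJ)/def2-SVP in the gas phase. After it comes a reaction energy of -37.3 kcal/mol in electronic energy between the reactant and the product, each at its lowest located minimum at PBE0-D3(BJ)/def2-TZVP//B3LYP-D3(BJ)/def2-SVP in the gas phase. The series closes with a reaction energy of -37.0 kcal/mol in electronic energy between the reactant and the product, each at its lowest located minimum at M06-2X/6-311+G(d,p)//B3LYP-D3(BJ)/def2-SVP in the gas phase.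

How much does each level differ from the geometry's own level in the barrier? Start with the dispersion term: at B3LYP-D3(BJ)/def2-SVP, in electronic energy, the D3(BJ) dispersion term moves the barrier, counted from the reactant at its lowest located minimum, by 0.4 kcal/mol, which counts as about the same. For the basis set, going from B3LYP-D3(BJ)/def2-SVP to B3LYP-D3(BJ)/6-31G(d)//B3LYP-D3(BJ)/def2-SVP, in electronic energy in the gas phase, moves the barrier, counted from the reactant at its lowest located minimum, by 0.1 kcal/mol, which counts as about the same. At the next single point, going from B3LYP-D3(BJ)/def2-SVP to PBE0-D3(BJ)/def2-SVP//B3LYP-D3(BJ)/def2-SVP, in electronic energy in the gas phase, raises the barrier, counted from the reactant at its lowest located minimum, by 2.3 kcal/mol. With its companion, going from B3LYP-D3(BJ)/def2-SVP to PBE0-D3(BJ)/def2-TZVP//B3LYP-D3(BJ)/def2-SVP, in electronic energy in the gas phase, raises the barrier, counted from the reactant at its lowest located minimum, by 2.6 kcal/mol. For the remaining single point, going from B3LYP-D3(BJ)/def2-SVP to M06-2X/6-311+G(d,p)//B3LYP-D3(BJ)/def2-SVP, in electronic energy in the gas phase, raises the barrier, counted from the reactant at its lowest located minimum, by 5.4 kcal/mol.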